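Which bonds change, and what barrier does the step have, in `O=[C:1]1[CH2:5][C:2](c2ccccc2Cl)=[CH:8][CH2:7][O:3]1>>O=[C:1]=[O:3].Clc1ccccc1[C:2](=[CH2:5])[CH:8]=[CH2:7]`?

The step drawn here, read from left to right, is a retro-hetero-Diels-Alder loss of carbon dioxide from a 3,6-dihydro-2-pyranone to a diene.

The reactant has a ring of six atoms, five of them carbon and one of them oxygen. The carbonyl carbon C1 is bonded to the exocyclic carbonyl oxygen, to the ring oxygen O3 and to the methylene carbon C5, and these atoms form a cyclic ester group. C5 bears two hydrogens and stands between C1 and C2. C2 carries the aryl group, a phenyl ring with a chlorine atom on the carbon next to the point of attachment, and a carbon-carbon double bond joins C2 to C8. C8 bears one hydrogen. C7 is also a methylene carbon, bonded to C8 and to O3, and it closes the ring through the ring oxygen.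

All six ring bonds take part in the change. C1-C5 breaks, and C7-O3 breaks. These two breaks cut the ring into two fragments: C1 with O3 and the exocyclic oxygen, and the four-carbon chain C5, C2, C8, C7. In the small fragment, O3-C1 rises to a double bond, and C1 now bears two double bonds to oxygen in carbon dioxide. In the chain, C5-C2 rises to a double bond, C8-C7 rises to a double bond, and C2-C8 drops to a single bond. The new diene has C5 and C7 as its terminal methylene carbons, while C8 bears its one hydrogen and C2 bears the aryl group. The bond from C2 to the aryl ring is the same on both sides of the arrow, and every hydrogen stays on the carbon that bears it as drawn.

Both barriers count from the reactant at its lowest located minimum, at B3LYP-D3(BJ)/def2-SVP, with geometries and harmonic frequencies of that level, as an ideal gas at 298.15 K and 1 atm; in this class one molecule passes through the saddle point. A Gibbs free energy of activation adds to the electronic barrier the changes in zero-point energy, thermal enthalpy and, times minus the temperature, entropy. This reaction's barrier: 37.0 kcal/mol in electronic energy, 35.3 kcal/mol in free energy; the correction is -1.7 kcal/mol. Over 491 counted reactions of the class: a median of -2.2 kcal/mol, -2.9 kcal/mol to -1.4 kcal/mol for four in five; here it lies inside that range. A margin of 0.8 kcal/mol around the electronic barrier less 2.2 kcal/mol took in at least four in five of these reactions: keep it for a further reaction. Here: 34.8 kcal/mol with the median correction, 35.3 kcal/mol by the calculation: 0.5 kcal/mol apart, inside the margin.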